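Student: What happens to the bonds in this step: `CS(=O)(=O)[N:7]=[N+:9]=[N-:1].O=C1OC(=O)[CH:8]=[CH:5]1>>CS(=O)(=O)[N:7]1[N:9]=[N:1][C@@H:8]2C(=O)OC(=O)[C@H:5]12`?

Tutor: Start with the groups around the atoms that react. Partner A is `CS(=O)(=O)[N:7]=[N+:9]=[N-:1]`, which bears N1, N7 and N9, and partner B is `O=C1[CH:5]=[CH:8]C(=O)O1`, which bears C5 and C8. N7 is bonded to the sulfur of a sulfonyl group, and that sulfur also holds a methyl group and two oxygens. N7, N9 and N1 make up the azide chain, with N1 at its open end. C5 and C8 are joined by the double bond of a five-membered ring, and each carries one hydrogen. Each is also bonded to a carbonyl carbon, and the two carbonyl groups are linked through the ring oxygen.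

The step drawn here, read from left to right, is a 1,3-dipolar cycloaddition of an azide to an alkene.

Now read across the arrow. Two bonds form, N7-C5 and N1-C8, and they close a new five-membered ring made of N7, N9, N1, C8 and C5. In the drawing, C5-C8 drops to a single bond, and N7-N9 drops to a single bond as well.

That leaves several open questions. Which pairing of filled and empty orbitals between the two partners lies closer in energy? Here, the gap from the HOMO of partner A to the LUMO of partner B at B3LYP-D3(BJ)/def2-SVP, 4.9 eV, is smaller than the gap from the HOMO of partner B to the LUMO of partner A at B3LYP-D3(BJ)/def2-SVP, 6.2 eV.

Does the path stop at an intermediate on the way? In the calculation, the path runs in one stage.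

How long are the two new bonds at the saddle point? The optimised structure has lengths of 2.01 Å for N7-C5 and 2.15 Å for N1-C8 at the transition state. For scale, the path ends with N7-C5 measuring 1.46 Å at the product end of the path and N1-C8 measuring 1.50 Å.

Length is one measure, and bond order is another. Before we use it, note that the charges are IAO charges and the bond orders are of Wiberg's kind, in the IAO basis, at B3LYP-D3(BJ)/def2-SVP. The bond order of N7-C5 at the transition state, 0.40, and that of N1-C8, 0.37, are about the same. How far has each new bond come? N7-C5 has covered 42% of the way to its product bond order at the transition state, and N1-C8 has covered 38% of the way to its product bond order. Which of them has come further? At the transition state, N7-C5 and N1-C8 are about equally far along, and the calculation gives a synchronicity of 0.96 at the transition state.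

What about the bonds already present in the chain and the ring? The saddle point carries a C5-C8 bond order of 1.41 at the transition state, an N7-N9 bond order of 1.39 and an N9-N1 bond order of 2.14.

Where does this structure lie between the two ends? On average the two forming bonds stand at 40% of their change in bond order, and the transition state is central.

Only now do we turn to energies, and here the level is ωB97M-V/def2-TZVP//B3LYP-D3(BJ)/def2-SVP in the gas phase, energies are told in free energy (low modes after Grimme, 1 atm) and a barrier is measured from the separated molecules, save where something else is named. How high is the climb to the saddle point? The calculation finds a 33.5 kcal/mol barrier at ωB97M-V/def2-TZVP//B3LYP-D3(BJ)/def2-SVP in the gas phase, in free energy (low modes after Grimme, 1 atm), above the separated molecules.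

And where does the step end? Its end point comes with a -3.8 kcal/mol reaction energy at ωB97M-V/def2-TZVP//B3LYP-D3(BJ)/def2-SVP in the gas phase, in free energy (low modes after Grimme, 1 atm), between the separate, relaxed molecules of the two sides.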